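`C[O:8][CH2:4][O:2][CH3:9]`

The central methylene carbon C4 of dimethoxymethane carries two hydrogens and two methoxy groups, whose oxygens are O8 and O2, and the reaction as drawn is `C[O:8][CH2:4][O:2][CH3:9]>>[O:2]=[CH2:4].C[O:8][CH3:9]`. This step is classed by the bonds that change in it: a carbon-oxygen bond forms, two carbon-oxygen bonds break and a carbon-oxygen single bond becomes a double bond; the other members are steps that start from one molecule, taken from two public data sets and computed anew, that share this pattern. Of a structure only the changing bonds, and which of them have an atom in common, decide on membership; 10 non-hydrogen atoms is the largest member's size. The reactant is an open chain of five non-hydrogen atoms: an unlabelled methyl carbon, O8, C4, O2 and the methyl carbon C9. No atom bears a formal charge. C4 is the only carbon bonded to two oxygens, and C9 carries three hydrogens. O2 stands between C4 and C9, so both of its bonds are reacting bonds. In the step, C9-O2 breaks and C9-O8 forms, which leaves C9 bonded to O8 in place of O2. C4-O8 breaks, and C4-O2 rises to a double bond. At the saddle point the reacting atoms C9, O8, C4 and O2 form a ring of four atoms. One molecule gives two: formaldehyde `[CH2:4]=[O:2]`, in which C4 bears its new double bond to O2, and dimethyl ether `C[O:8][CH3:9]`, in which O8 now bears two methyl groups. The two barriers are taken from the minimum at the reactant end of the path; one level serves throughout, B3LYP-D3(BJ)/def2-SVP in the gas phase, for geometries and harmonic frequencies too; in this class one molecule passes through the saddle point. The zero-point energy is the vibrational energy left at absolute zero; the saddle point's share less the starting point's is added to the electronic barrier. For this step the calculation gives 76.3 kcal/mol in electronic energy and 73.1 kcal/mol with zero-point energy: its correction is -3.2 kcal/mol. In the 110 steps counted for this class the median correction is -2.7 kcal/mol, four in five from -3.4 kcal/mol to -1.6 kcal/mol; this step's correction lies inside that range. A margin of 1.1 kcal/mol around the electronic barrier less 2.7 kcal/mol took in at least four in five of these steps: keep it for a further step. 76.3 kcal/mol less 2.7 kcal/mol leaves 73.6 kcal/mol; computed: 73.1 kcal/mol; the gap, 0.5 kcal/mol, lies inside the margin.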